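The forecaster could see the structures, the bonds that change, the level and the medium, but it could see no number of the calculation. The reaction as drawn is `COc1cccc(/[N:9]=[CH:3]/[N:5](C)[C:7](C)=O)c1>>COc1cccc([N:9](/[CH:3]=[N:5]/C)[C:7](C)=O)c1`. The step drawn here, read from left to right, is a 1,3-shift of an acyl group between the two nitrogens of an amidine. On the left, C7, the carbonyl carbon of the acetyl group, is bonded to N5, which also bears the methyl group, while N9 bears the methoxy-substituted aryl ring and is doubly bonded to C3. On the right, C7 is bonded to N9, and C3 is doubly bonded to N5. Thus C7-N9 forms and C7-N5 breaks, while N5-C3 rises to a double bond and C3-N9 drops to a single bond. The atoms N5, C3 and N9 form a connected chain, so C7 is bonded to one end of it on each side.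

The forecaster reasoned that C7 would have to bridge both nitrogens at once. It reasoned that this cyclic arrangement and its long partial bonds would set the height of the barrier without help from catalyst or solvent. The two sides should be nearly balanced, since each would keep one amide-type conjugation and one imine. The forecaster inferred from this balance that the transition state would be central. The forecaster argued that the aryl nitrogen would be the less nucleophilic partner and would have to approach more closely. The breaking C7-N5 bond should therefore be slightly longer than the forming C7-N9 bond.

The energies of the two sides come first. Energies are given in free energy (harmonic, 1 atm) at ωB97M-V/def2-TZVP//B3LYP-D3(BJ)/def2-SVP in the gas phase, unless something else is named, and a barrier is counted from the reactant at its lowest located minimum. For the overall step the calculation arrives at a reaction energy of 3.8 kcal/mol in free energy (harmonic, 1 atm) between the separate, relaxed molecules of the two sides at ωB97M-V/def2-TZVP//B3LYP-D3(BJ)/def2-SVP in the gas phase. At this level the step is more uphill than the forecast of nearly balanced sides suggested. The climb comes out as a barrier in free energy (harmonic, 1 atm) above the reactant at its lowest located minimum at ωB97M-V/def2-TZVP//B3LYP-D3(BJ)/def2-SVP in the gas phase that comes to 38.7 kcal/mol. The blind forecast of 30.0 kcal/mol for the barrier in free energy (harmonic, 1 atm) above the reactant at its lowest located minimum at ωB97M-V/def2-TZVP//B3LYP-D3(BJ)/def2-SVP in the gas phase lies 8.7 kcal/mol under the calculated value.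

The geometry of the saddle point is next. The optimised structure has C7-N9 measuring 1.75 Å at the transition state, set against C7-N9 measuring 1.42 Å at the product end of the path. The blind forecast of 1.90 Å for C7-N9 at the transition state is 0.15 Å longer than the calculated value and counts as a hit. On the side of the bond that breaks, the path begins with C7-N5 measuring 1.41 Å at the reactant end of the path and reaches C7-N5 measuring 1.79 Å at the transition state. The forecast of 1.95 Å for C7-N5 is 0.16 Å longer than the calculated value. Side by side, C7-N5 at the transition state, 1.79 Å, is longer than C7-N9, 1.75 Å. Motion across the saddle point belongs to a single imaginary frequency of 309i cm-1. C7-N9 makes up 39% of the stretching of the two forming and breaking bonds in the imaginary mode, and C7-N5 makes up 61% of the stretching of the two forming and breaking bonds in the imaginary mode.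

Charges and bond orders complete the description of this structure. The charges are IAO charges and the bond orders are of Wiberg's kind, in the IAO basis, at B3LYP-D3(BJ)/def2-SVP. The nitrogen that receives the acyl group starts from N9 with a charge of -0.32 e at the reactant end of the path and arrives at N9 with a charge of -0.22 e at the transition state. The nitrogen that gives up the acyl group has N5 with a charge of -0.15 e at the reactant end of the path and then N5 with a charge of -0.23 e at the transition state. The acyl carbon has C7 with a charge of 0.43 e at the reactant end of the path and then C7 with a charge of 0.45 e at the transition state. The bonds around the acyl carbon carry C7-N9 with a bond order of 0.55 and C7-N5 with a bond order of 0.52. Along the amidine chain stand N5-C3 with a bond order of 1.51 and C3-N9 with a bond order of 1.38. C7-N9 has covered 51% of the way to its product bond order, and C7-N5 has covered 53% of the way to its product bond order. The two forming and breaking bonds have made 52% of their change in bond order on average. On the position of the saddle point, the blind forecast that the transition state would be central holds: the saddle point is central.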